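Start with the drawing: `COC[C:9]#[N+:3][S-:2].CS[CH:7]=[CH2:5]>>COC[C:9]1=[N:3][S:2][CH2:5][C@@H:7]1SC`.

The step drawn here, read from left to right, is a 1,3-dipolar cycloaddition of a nitrile sulfide to an alkene.

In the nitrile sulfide, a methoxymethyl group sits on C9, with its ether oxygen one carbon away from C9, and C9 is triple-bonded to N3. N3 bears the formal plus charge, and its neighbour S2, at the end of the chain, bears the formal minus charge. In the alkene, C7 carries one hydrogen and a methylthio group, whose sulfur is bonded directly to C7, while C5 is a methylene end. Two bonds form: C9-C7 and S2-C5. C7-C5 drops to a single bond, and C9-N3, drawn triple in the nitrile sulfide, is drawn double in the product. The product is a five-membered ring of C9, N3, S2, C5 and C7, with nitrogen and sulfur side by side, and it carries no formal charge. C7 has four different neighbours in the product: hydrogen, the sulfur of the methylthio group, C5 and C9. It is drawn with one definite configuration.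

Each barrier stands above the separated molecules; barriers are told in electronic energy, at B3LYP-D3(BJ)/def2-SVP; nothing was optimised in a solvent model: the gas-phase geometries are kept, and the energy in such a model is computed on them as they are. The barrier of this step is 4.3 kcal/mol in the gas phase, 7.5 kcal/mol in a conductor-like polarizable continuum model of acetonitrile: the change of medium shifts the barrier by +3.2 kcal/mol. With 570 steps of this class counted, the same change of medium shifts the barrier by +2.6 kcal/mol in the median, and by +1.7 kcal/mol to +4.4 kcal/mol in eight of ten; this step, itself counted, lies within that span. If a further step of this class is in question, the barrier in the conductor-like model of acetonitrile is estimated as the one in the gas phase plus 2.6 kcal/mol, the margin being 1.8 kcal/mol (so far does the span reach from its median); the margin speaks of the shift alone and leaves open whether the continuum model is right; with 1.8 kcal/mol of margin on 2.6 kcal/mol, eight cases of ten share the sign of the shift, while its size runs from +1.7 kcal/mol to +4.4 kcal/mol. On the present step 4.3 kcal/mol plus 2.6 kcal/mol comes out at 6.9 kcal/mol, while the conductor-like model of acetonitrile gives 7.5 kcal/mol; the two lie 0.6 kcal/mol apart, inside the margin; without the 2.6 kcal/mol of the rule the gap is 3.2 kcal/mol.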